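Notes to self on this lactone, starting from the drawing: `COc1ccc([C:6]2=[CH:9][CH2:4][C:8](=O)[O:7][C@@H:5]2C)cc1>>COc1ccc(/[C:6]([CH:9]=[CH2:4])=[CH:5]\C)cc1.O=[C:8]=[O:7]`. The ring is a six-membered lactone. C5 carries a methyl group and a hydrogen, and it is bonded to the ring oxygen O7. Its neighbour C6 carries the para-methoxyphenyl group and is drawn double-bonded to C9. C4 is the ring methylene between C9 and the carbonyl carbon C8.

As drawn, from left to right, this step is a retro-hetero-Diels-Alder loss of carbon dioxide from a 3,6-dihydro-2-pyranone to a diene.

Two bonds must break, C4-C8 and C5-O7. C9-C6 drops to a single bond. C4-C9 rises to a double bond, and so does C6-C5. O7-C8 rises to a double bond in the carbon dioxide that leaves.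

The forecaster pictured a single concerted event with electrons moving around a cyclic array. It reasoned that the anisyl group on C6 should lower the barrier because charge or radical character at C6 would spread into the ring. The forecaster judged carbon dioxide to be a very stable fragment to lose. The forecaster expected the price of breaking a carbon-carbon and a carbon-oxygen sigma bond in one step to set the barrier. The forecaster reasoned that the lost single bonds would be paid back by the second carbonyl bond of carbon dioxide and by the conjugated aryl-diene system. It expected the step to run downhill on electronic energy.

Convention for everything below: what follows is electronic energy at ωB97M-V/def2-TZVP on geometries from B3LYP-D3(BJ)/def2-SVP in the gas phase wherever nothing else is named, with each barrier counted from the reactant at its lowest located minimum. The saddle point stands at a barrier of 42.5 kcal/mol in electronic energy above the reactant at its lowest located minimum at ωB97M-V/def2-TZVP//B3LYP-D3(BJ)/def2-SVP in the gas phase. On the height of that climb, the blind forecast of 38.0 kcal/mol for the barrier in electronic energy above the reactant at its lowest located minimum at ωB97M-V/def2-TZVP//B3LYP-D3(BJ)/def2-SVP in the gas phase lies 4.5 kcal/mol under the calculated value.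

Now the kinds of energy, starting from that bare number. Zero-point energy comes in with a barrier of 39.9 kcal/mol in electronic energy with zero-point energy above the reactant at its lowest located minimum at ωB97M-V/def2-TZVP//B3LYP-D3(BJ)/def2-SVP in the gas phase. The enthalpy of activation is the difference in enthalpy between the transition state and the reactant: electronic energy plus zero-point and thermal energy. The calculation has a barrier of 40.1 kcal/mol in enthalpy above the reactant at its lowest located minimum at ωB97M-V/def2-TZVP//B3LYP-D3(BJ)/def2-SVP in the gas phase. Free energy comes next, with a barrier of 39.7 kcal/mol in free energy (low modes after Grimme, 1 atm) above the reactant at its lowest located minimum at ωB97M-V/def2-TZVP//B3LYP-D3(BJ)/def2-SVP in the gas phase. The other standard state has a barrier of 39.7 kcal/mol in free energy (low modes after Grimme, 1 M) above the reactant at its lowest located minimum at ωB97M-V/def2-TZVP//B3LYP-D3(BJ)/def2-SVP in the gas phase.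

Same structures, other levels: the barrier in electronic energy above the reactant at its lowest located minimum in the gas phase, always with the saddle point and the minima on both sides as optimised at B3LYP-D3(BJ)/def2-SVP, comes to 37.2 kcal/mol at B3LYP-D3(BJ)/def2-SVP, 33.9 kcal/mol at B3LYP-D3(BJ)/def2-TZVP, 46.1 kcal/mol at M06-2X/6-31G(d), 43.8 kcal/mol at M06-2X/def2-TZVP and 42.5 kcal/mol at ωB97M-V/def2-TZVP.

Continuum solvent comes last. Going from the gas phase to a conductor-like polarizable continuum model of acetonitrile at B3LYP-D3(BJ)/def2-SVP, in electronic energy, lowers the barrier, counted from the reactant at its lowest located minimum, by 2.6 kcal/mol.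

Now where the step leads. The path ends with a reaction energy in electronic energy between the minima at the two ends of the path at ωB97M-V/def2-TZVP//B3LYP-D3(BJ)/def2-SVP in the gas phase that comes to 2.7 kcal/mol. Then there is a reaction energy in electronic energy between the separate, relaxed molecules of the two sides at ωB97M-V/def2-TZVP//B3LYP-D3(BJ)/def2-SVP in the gas phase that comes to 4.4 kcal/mol. The blind forecast of -12.0 kcal/mol for the reaction energy in electronic energy between the separate, relaxed molecules of the two sides at ωB97M-V/def2-TZVP//B3LYP-D3(BJ)/def2-SVP in the gas phase lies 16.4 kcal/mol under the calculated value.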